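Before any energy is named, what does the drawing itself settle? The reaction as drawn is `CCC/[C:5](C)=[S+:3]/[O-:4].c1ccc([C:7]#[CH:1])nc1>>CCC[C@:5]1(C)[S:3][O:4][CH:1]=[C:7]1c1ccccn1`. C5 carries a methyl and a propyl group and is double-bonded to S3, which bears O4. In the alkyne, C7 bears the pyridyl ring and C1 carries one hydrogen. As drawn, from left to right, this step is a 1,3-dipolar cycloaddition of a sulfine (a thiocarbonyl oxide) to an alkyne. Which bonds have to change? C5-C7 and O4-C1 form, so a ring of five atoms closes: C5, S3, O4, C1 and C7. C5-S3 drops to a single bond and C7-C1 drops to a double bond.

What should the climb cost? The forecaster reasoned that the substituted C5 would have to bond to the substituted C7 and that this pairing would push the barrier up. The forecaster judged that the pyridyl ring would lower the accepting orbital of the alkyne and that a decent orbital match with the dialkyl sulfine would keep the barrier in check. The forecaster expected the small O4 to reach C1 easily. And what should the step give back? The forecaster reasoned that the dipole would give up its charge separation and gain two strong sigma bonds. It expected the weak sulfur-oxygen single bond and the quaternary ring carbon to temper that gain.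

What does the word barrier mean here? Barriers are counted from the separated molecules; unless something else is named they are given in electronic energy, in the gas phase, at ωB97M-V/def2-TZVP//B3LYP-D3(BJ)/def2-SVP. The calculation arrives at a barrier in electronic energy above the separated molecules at ωB97M-V/def2-TZVP//B3LYP-D3(BJ)/def2-SVP in the gas phase that comes to 20.8 kcal/mol. The blind forecast of 21.0 kcal/mol for the barrier in electronic energy above the separated molecules at ωB97M-V/def2-TZVP//B3LYP-D3(BJ)/def2-SVP in the gas phase came out 0.2 kcal/mol too high, which counts as a hit.

Does that figure hang on the level? Keeping the structures of the saddle point and of the minima on both sides as B3LYP-D3(BJ)/def2-SVP gave them, the barrier in electronic energy above the separated molecules in the gas phase is 9.0 kcal/mol at B3LYP-D3(BJ)/def2-SVP, 9.0 kcal/mol at B3LYP-D3(BJ)/6-31G(d), 15.4 kcal/mol at M06-2X/6-311+G(d,p), 18.0 kcal/mol at ωB97X-D/6-311+G(d,p) and 20.8 kcal/mol at ωB97M-V/def2-TZVP. The first comparison keeps the functional and swaps the basis set. Going from B3LYP-D3(BJ)/def2-SVP to B3LYP-D3(BJ)/6-31G(d)//B3LYP-D3(BJ)/def2-SVP, in electronic energy in the gas phase, moves the barrier, counted from the separated molecules, by 0.0 kcal/mol, which counts as about the same. A different functional and basis set come next. Going from B3LYP-D3(BJ)/def2-SVP to M06-2X/6-311+G(d,p)//B3LYP-D3(BJ)/def2-SVP, in electronic energy in the gas phase, raises the barrier, counted from the separated molecules, by 6.4 kcal/mol. One further pair of functional and basis set remains. Going from B3LYP-D3(BJ)/def2-SVP to ωB97X-D/6-311+G(d,p)//B3LYP-D3(BJ)/def2-SVP, in electronic energy in the gas phase, raises the barrier, counted from the separated molecules, by 9.0 kcal/mol.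

Does a surrounding medium move the saddle point? Going from the gas phase to a conductor-like polarizable continuum model of toluene at B3LYP-D3(BJ)/def2-SVP, in electronic energy, raises the barrier, counted from the separated molecules, by 2.7 kcal/mol. A second test follows. Going from the gas phase to the SMD (solvation model based on density) continuum model of toluene at B3LYP-D3(BJ)/def2-SVP, in electronic energy, raises the barrier, counted from the separated molecules, by 2.9 kcal/mol. Another solvent gets the same two tests. Going from the gas phase to a conductor-like polarizable continuum model of acetonitrile at B3LYP-D3(BJ)/def2-SVP, in electronic energy, raises the barrier, counted from the separated molecules, by 5.1 kcal/mol. Its second model completes the set. Going from the gas phase to the SMD (solvation model based on density) continuum model of acetonitrile at B3LYP-D3(BJ)/def2-SVP, in electronic energy, raises the barrier, counted from the separated molecules, by 4.8 kcal/mol.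

Where does the step lead? The path has a reaction energy of -53.7 kcal/mol in electronic energy between the minima at the two ends of the path at B3LYP-D3(BJ)/def2-SVP in the gas phase. It also has a reaction energy of -44.0 kcal/mol in electronic energy between the minima at the two ends of the path at ωB97M-V/def2-TZVP//B3LYP-D3(BJ)/def2-SVP in the gas phase. The step shows a reaction energy of -50.8 kcal/mol in electronic energy between the separate, relaxed molecules of the two sides at ωB97M-V/def2-TZVP//B3LYP-D3(BJ)/def2-SVP in the gas phase. The blind forecast of -36.0 kcal/mol for the reaction energy in electronic energy between the separate, relaxed molecules of the two sides at ωB97M-V/def2-TZVP//B3LYP-D3(BJ)/def2-SVP in the gas phase came out 14.8 kcal/mol too high.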